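For the reaction `c1cnc2c(C(C(=C(C2=O)O[C@H](C)[C:7]#[CH:5])O[C@H](C)C#C)=O)c1.[N:8](Cc1ccc(cc1)F)=[N+:9]=[N-:2]>>c1(F)ccc(cc1)C[n:8]1[cH:5][c:7]([C@@H](C)OC2C(=O)c3ncccc3C(=O)C=2O[C@H](C)C#C)[n:2][n:9]1`, which bonds change, what does the transition state look like, and what is the barrier?

C7 is the inner carbon of one alkyne of the substrate. It carries a carbon that bears a methyl group, a hydrogen and the ether oxygen linking it to the ring with two carbonyl groups. C5, the terminal alkyne carbon, carries one hydrogen. In the fluorobenzyl azide, N8 carries the methylene group of the fluorobenzyl unit, N9 is the central nitrogen, and N2 is the terminal nitrogen, with no substituent. The substrate holds a second alkyne on the neighbouring ring carbon, with the same kind of side chain, and the product shows that one unchanged.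

In kind, the step is a cycloaddition of an azide to a terminal alkyne that gives the 1,4-triazole.

C5-N8 forms between the terminal alkyne carbon and the substituted azide nitrogen. C7-N2 forms between the inner alkyne carbon and the terminal azide nitrogen. As drawn, C7-C5, N8-N9 and N9-N2 stay bonded in the product, all of them inside the new ring.

Two questions are open. Do the two new bonds differ in length at the transition state, with the substituted carbon C7 on one of them and the substituted nitrogen N8 on the other? And how far have the bonds within the alkyne and the azide changed there? A neural network potential named OrbMol v2 produced both geometries and energies. The potential aims to copy ωB97M-V with def2-TZVPD. Geometries and energies both include a correction from a small network taught on like steps at the potential's target DFT level.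

Take the two new bonds. C5-N8 at the saddle point, 2.12 Å, and C7-N2, 2.13 Å, are about the same. Beside these stand C5-N8 measuring 1.35 Å at the path's product end and C7-N2 measuring 1.36 Å at the product end.

For the bond orders, GFN2-xTB gave charges and Wiberg bond orders. The two new bonds show a C5-N8 bond order of 0.27 in the transition state and a C7-N2 bond order of 0.28.

What of the bonds that the two partners bring with them? The alkyne has a C7-C5 bond order of 2.57. The azide has an N8-N9 bond order of 1.47 and an N9-N2 bond order of 2.07.

Now the height of the step. For the energies, values are gas-phase electronic energy, counted from the complex of the two partners.

How high is the climb? The step has a 23.0 kcal/mol barrier. The barrier is counted from a single arrangement and conformer of the partners, and a lower one is not ruled out.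

And where does it finish, with both new bonds formed? The calculation finds a -71.3 kcal/mol reaction energy between the path's two minima.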